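The labels on `O=[N+]([O-])c1ccc([C:7]#[N+:1][CH2-:5])cc1.c1cc([C:8]#[CH:6])co1>>O=[N+]([O-])c1ccc([C:7]2=[N:1][CH2:5][CH:6]=[C:8]2c2ccoc2)cc1` name the bonds to be made and broken.

As drawn, from left to right, this step is a 1,3-dipolar cycloaddition of a nitrile ylide to an alkyne.

C7-C8 and C5-C6 are the two new bonds, and no bond breaks. The nitrile ylide is a chain of three atoms: C7, N1 and C5. C7 has a triple bond to N1 and carries a para-nitrophenyl group as its one substituent. N1, in the middle, has the formal positive charge. C5 is a methylene end with the formal negative charge. The alkyne partner is a furan with an ethynyl group on the ring carbon one atom removed from the ring oxygen. C6 is the terminal alkyne carbon and bears one hydrogen; C8 is the inner alkyne carbon, joined directly to the furan ring.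

The pairing of the ends is plain from the labels. C7, the carbon with the aryl group, bonds to C8, the carbon with the furan. C5, the methylene end, bonds to C6, the carbon with the hydrogen. The new ring has five members: C7, N1, C5, C6 and C8. The carbon-nitrogen triple bond of the ylide appears in the product as a double bond, and C8-C6, a triple bond in the alkyne, appears as a double bond in the ring. The product has no formal charge on N1 or on C5, and its aryl group and furan stand on adjacent ring carbons.

Barriers are heights above the separated molecules; all barriers rest on electronic energies from B3LYP-D3(BJ)/def2-SVP; the structures are the gas-phase ones throughout, and a solvent model is laid on them in single-point calculations. From the gas phase to a conductor-like polarizable continuum model of acetonitrile this step's barrier goes from 3.2 kcal/mol to 4.6 kcal/mol: the change of medium shifts the barrier by +1.4 kcal/mol. Across the 305 steps counted in this class, the same change of medium shifts the barrier by +1.8 kcal/mol in the median, and by +1.1 kcal/mol to +2.6 kcal/mol in eight of ten; this step is one of the counted; it lies within that span. Should a further step of the class come up, add 1.8 kcal/mol to the value in the gas phase, and the result estimates that step's barrier in the conductor-like model of acetonitrile, plus or minus 0.8 kcal/mol (so far does the span reach from its median); such a margin leaves the continuum model's own error aside. Worked through for this step, 3.2 kcal/mol plus 1.8 kcal/mol equals 5.0 kcal/mol, beside 4.6 kcal/mol computed in the conductor-like model of acetonitrile; the gap, 0.4 kcal/mol, lies inside the margin; the barrier in the gas phase, left as it is, lies 1.4 kcal/mol from the value computed in the conductor-like model of acetonitrile.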